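The forecaster could see the structures, the list of bonds that change, the level and the medium; no number of the calculation was open to it. The step at issue, with labels on the reacting atoms, is `c1c2c(ccc1)c([CH:8]=[O:6])c([nH]2)Cc1c2ccccc2[nH]c1.C1[C:3](=[CH:7]COC1)[N:11]1[C@@H](CCC1)[C:1](=O)[OH:10]>>c1([nH]c2ccccc2c1[C@@H:8]([C@@H:7]1COCC/[C:3]1=[N+:11]1\[C@@H](CCC1)[C:1](=O)[O-:10])[OH:6])Cc1c2ccccc2[nH]c1`. What happens here is an addition of a proline enamine to an aldehyde.

The drawn structures can be read directly. In the reactants, H10 sits on O10 of the carboxylic acid on the proline ring. C7 is the ring alkene carbon of the enamine, double-bonded to C3, and C3 carries N11. C8 is the formyl carbon on an indole ring of the substrate, double-bonded to O6. Between reactants and product, C8-C7 forms, O6-H10 forms and H10-O10 breaks. C3-C7 becomes a single bond, O6-C8 falls to a single bond, and N11-C3 rises to a double bond. In the product, N11 bears a positive formal charge and the carboxylate group a negative one.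

The forecaster pictured a single concerted step through a cyclic arrangement. It expected a strong contact between the acid and the aldehyde oxygen to place the reactants low in energy. The forecaster reasoned that the indole nitrogen would push electron density through the ring into the carbonyl and would leave C8 a poor electrophile. Against this, it thought that the enamine would be a strong donor and that the acid would activate the carbonyl very effectively. The forecaster argued that charge separation in the gas phase would be costly. It reasoned that a close ion pair would ease that cost. The barrier was expected to lie somewhat above that of a simple activated aldehyde. For the transition state, the forecaster reasoned that O6 would become strongly basic as the carbon-carbon bond formed. The carboxylate should be a comparatively stable conjugate base, yet the forecaster argued that in the gas phase it would need the proton to limit charge separation. The forecaster expected the proton to be roughly shared and slightly closer to O6.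

The coordinates and energies were obtained with a neural network potential named OrbMol v2. Gas-phase electronic energy is meant, counted from the partners' complex.

For this step the computation gives a barrier that comes to 17.8 kcal/mol. The blind guess of 15.0 kcal/mol for the barrier was 2.8 kcal/mol too low. The step as drawn carries a reaction energy that comes to 4.5 kcal/mol from one end of the path to the other. The barrier counts from one conformer and arrangement of the partners, and a lower one is not ruled out.

The geometry and bonding of the saddle point come next. Bond orders are Wiberg's, by GFN2-xTB. Among the carbon and nitrogen atoms of the reacting framework, the optimised structure shows C8-C7 with a bond order of 0.45 in the transition structure, C3-C7 with a bond order of 1.31 and N11-C3 with a bond order of 1.39. The bonds from carbon to the two oxygens in question show O6-C8 with a bond order of 1.36 and O10-C1 with a bond order of 1.27. The two contacts of the proton carry H10-O10 with a bond order of 0.59 and O6-H10 with a bond order of 0.24. The new carbon-carbon bond appears as C8-C7 at 1.58 Å at the product end of the path, and as C8-C7 at 1.95 Å in the transition state.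

The proton remains. On the side of the acid, the computed geometries have an H10-O10 distance of 0.98 Å at the path's start and H10-O10 at 1.08 Å at the saddle point. The guess of 1.25 Å for H10-O10 proved 0.17 Å too long. On the side of the aldehyde oxygen stand O6-H10 at 0.99 Å at the product end of the path and O6-H10 at 1.38 Å at the saddle. The forecast of 1.18 Å for O6-H10 was 0.20 Å too short. The potential was trained to match ωB97M-V in def2-TZVPD. To agree with DFT on similar steps, the energy of the saddle point was lowered by three tenths of a kcal/mol. Zero-point energy is not part of the electronic energies, and a hydrogen moves in this step.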